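The structures as drawn already fix the choice. In the nitrone `c1ccc([N+:4](=[CH2:8])[O-:1])cc1` the phenyl group sits on N4, which also carries O1 and the methylene carbon C8, and C8 bears two hydrogens and no other group. In the alkyne `COB(OC)[C:2]#[CH:9]` the dimethoxyboryl group sits on C2, while C9, the other end of the triple bond, carries a hydrogen. O1 and C8 are the two termini that must bond to the alkyne, and C2 and C9 can receive them in two ways.

Two bonds form on each path. On the substituted carbon at oxygen path, drawn as `c1ccc([N+:4](=[CH2:8])[O-:1])cc1.COB(OC)[C:2]#[CH:9]>>COB(OC)[C:2]1=[CH:9][CH2:8][N:4](c2ccccc2)[O:1]1`, C8-C9 and O1-C2 form, and the product `COB(OC)C1=CCN(c2ccccc2)O1` has its boron-bearing carbon joined to oxygen. On the substituted carbon at carbon path, drawn as `c1ccc([N+:4](=[CH2:8])[O-:1])cc1.COB(OC)[C:2]#[CH:9]>>COB(OC)[C:2]1=[CH:9][O:1][N:4](c2ccccc2)[CH2:8]1`, C8-C2 and O1-C9 form, and the product `COB(OC)[C:2]1=[CH:9][O:1][N:4](c2ccccc2)[CH2:8]1` has its boron-bearing carbon joined to the former methylene carbon. Each product contains a five-membered ring, with N4 bonded to O1 and to C8 in both. In both, C8-N4 drops to a single bond and C2-C9 drops from a triple to a double bond.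

The forecaster reasoned that C8, with no substituent, would leave the choice of direction to electronics. It reasoned that the empty orbital on boron would drain density from the triple bond. The forecaster thought that the largest coefficient of the low-lying empty orbital would fall on C9. It argued that the largest lobe of the nitrone's filled orbital would sit on O1, and that the best overlap would pair O1 with C9. The forecaster reasoned that any charge building on the alkyne would then land next to boron. It thought that the reverse arrangement would leave that charge on C9 with no help from boron. The forecaster expected that the path joining C8 to C2 would have the lower barrier, by a moderate margin.

The setting, unless another is named: electronic energy, ωB97M-V/def2-TZVP//B3LYP-D3(BJ)/def2-SVP, the gas phase, with a barrier measured from the separated molecules. The blind forecast that the substituted carbon at carbon path would have the lower barrier does not hold: the barrier in electronic energy above the separated molecules at ωB97M-V/def2-TZVP//B3LYP-D3(BJ)/def2-SVP in the gas phase on the substituted carbon at oxygen path, 5.1 kcal/mol, is lower than that on the substituted carbon at carbon path, 6.3 kcal/mol. Concerning the size of the gap, the blind forecast of 3.0 kcal/mol for the gap by which the substituted carbon at carbon path would lie below the other, both barriers taken in electronic energy above the separated molecules at ωB97M-V/def2-TZVP//B3LYP-D3(BJ)/def2-SVP in the gas phase, came out 4.2 kcal/mol too large.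

What do the two saddle points look like? On both paths the reacting atoms form a ring of five atoms at the transition state. Bond orders are Wiberg bond orders in the IAO basis, at B3LYP-D3(BJ)/def2-SVP. Taking the substituted carbon at oxygen path, C8-C9 has made 41% of its change in bond order at the transition state of the substituted carbon at oxygen path, and O1-C2 has made 19% of its change in bond order. At the transition state of the substituted carbon at oxygen path, C8-C9 is further along than O1-C2.

The rival path comes next. Here C8-C2 has made 29% of its change in bond order at the transition state of the substituted carbon at carbon path, and O1-C9 has made 33% of its change in bond order. At the transition state of the substituted carbon at carbon path, O1-C9 and C8-C2 are about equally far along.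

Of the two orientations, then, the calculation sides with one: the substituted carbon at oxygen path is favoured over the substituted carbon at carbon path, of the paths computed. The margin is stated plainly: the barrier in electronic energy above the separated molecules at ωB97M-V/def2-TZVP//B3LYP-D3(BJ)/def2-SVP in the gas phase of the substituted carbon at oxygen path lies 1.2 kcal/mol below that of the substituted carbon at carbon path.

What sets the two saddle points apart? One question is how far the forming bonds have come overall. The mean share of their change in bond order that the two forming bonds have made at the transition state of the substituted carbon at carbon path, 31%, and that at the transition state of the substituted carbon at oxygen path, 30%, are about the same. A second question is how evenly the pair forms. The synchronicity at the transition state of the substituted carbon at oxygen path, 0.64, is smaller than that at the transition state of the substituted carbon at carbon path, 0.94. As for the position along the path, the transition state is early in both paths.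

The two ring products can also be set side by side. Turning to them, the reaction energy in electronic energy between the separate, relaxed molecules of the two sides at ωB97M-V/def2-TZVP//B3LYP-D3(BJ)/def2-SVP in the gas phase on the substituted carbon at oxygen path, -48.8 kcal/mol, is higher than that on the substituted carbon at carbon path, -51.2 kcal/mol. For the energies from the geometry optimisations themselves, the barrier in electronic energy above the separated molecules at B3LYP-D3(BJ)/def2-SVP in the gas phase on the substituted carbon at carbon path, 1.6 kcal/mol, is higher than that on the substituted carbon at oxygen path, -1.8 kcal/mol.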